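How high is the barrier when this nitrone adds to this nitrile, and what margin should I keep for a further reaction of the same class?

Let us start with the drawing, `CC[N+:9](=[CH2:4])[O-:1].c1coc([C:5]#[N:8])n1>>CC[N:9]1[CH2:4][N:8]=[C:5](c2ncco2)[O:1]1`: an ethyl group sits on N9, and a five-membered ring sits on C5.

The step drawn here, read from left to right, is a 1,3-dipolar cycloaddition of a nitrone to a nitrile.

Take the nitrone `[CH2:4]=[N+:9]([O-:1])CC` from one end of its three-atom unit to the other. C4 is a methylene end, with two hydrogens and a double bond to N9. N9 carries the ethyl group and a formal positive charge. O1 is bonded to N9 alone and carries a formal negative charge. The whole unit therefore has a carbon at one end and an oxygen at the other, with the substituted nitrogen between them.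

The nitrile `[N:8]#[C:5]c1ncco1` offers a two-atom unit, the cyano group. C5 is joined to N8 by a triple bond, and N8 carries no other group. On its other side, C5 is bonded to a ring carbon of an oxazole. That ring has five atoms, and the carbon bearing the cyano group stands between the ring oxygen and the ring nitrogen.

Now pair the ends as the drawing does: C4 goes with N8, and O1 goes with C5. The C4-N8 bond forms, and the O1-C5 bond forms. C4-N9 drops to a single bond. N8-C5 drops from a triple to a double bond. The ethyl group and the oxazole ring take no part in these changes, and no atom leaves.

What is new in the product `CC[N:9]1[CH2:4][N:8]=[C:5](c2ncco2)[O:1]1` is a neutral five-membered ring that runs through N9, C4, N8, C5 and O1. Its methylene carbon now links two nitrogens, and its carbon C5 bears the oxazole ring, a double bond to N8 and a single bond to O1.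

B3LYP-D3(BJ)/def2-SVP for energies, geometries and harmonic frequencies alike, ideal gases at 298.15 K and 1 atm each; in this class two molecules meet at the saddle point, and barriers count from the separated molecules.

A Gibbs free energy of activation adds to the electronic barrier the changes in zero-point energy, thermal enthalpy and, times minus the temperature, entropy.

This reaction's barrier: 7.6 kcal/mol in electronic energy, 21.6 kcal/mol in free energy; the correction is +14.0 kcal/mol.

Two molecules become one unit at the saddle point, so free motion turns into vibration: the entropy term alone comes to +13.1 kcal/mol.

Over 49 counted reactions of the class: a median of +14.1 kcal/mol, +13.5 kcal/mol to +14.8 kcal/mol for four in five; here it lies inside that range.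

Adding 14.1 kcal/mol to the electronic barrier of each of these reactions gave the one in free energy to within 0.7 kcal/mol in at least four cases in five: the margin to keep.

This reaction's own sum, 21.7 kcal/mol, misses the computed 21.6 kcal/mol by 0.1 kcal/mol: inside the margin.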